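`C[Si](C)(C)[C:3](=[CH2:2])[CH-:9][N+:4]#[C:1]C>>C[Si](C)(C)[C:3]1=[CH:9][N:4]=[C:1](C)[CH2:2]1`

`C[C:1]#[N+:4][CH-:9][C:3](OC(F)(F)F)=[CH2:2]>>C[C:1]1=[N:4][CH:9]=[C:3](OC(F)(F)F)[CH2:2]1`

The two reactions shown share their class: either one, taken from left to right as drawn, is a 1,5-electrocyclisation of a C-vinyl nitrile ylide.

The single change between the two structures is the group on C3: trimethylsilyl, bonded through silicon, in the trimethylsilyl member, and trifluoromethoxy, bonded through oxygen, in the trifluoromethoxy member. On the left-hand side of each reaction stands an open chain, running C2, C3, C9, N4, C1, with a negative formal charge on C9 and a positive one on N4. C2 is the methylene end of this chain, doubly bonded to C3; C1 is the opposite end, triply bonded to N4. On the right-hand side of each reaction stands an uncharged molecule with one ring. That ring is five-membered. The bond that the right-hand side has and the left-hand side has not is C1-C2, which joins the two ends of the chain and closes the ring. No bond between two atoms is gone altogether. C3-C2 drops to a single bond, C9-C3 rises to a double bond, and C1-N4, triple on the left-hand side, is double on the right-hand side. The changed group stands on C3 on both sides, directly on an atom whose bonds change: on the left-hand side C3 belongs to the double bond to C2, on the right-hand side it is a ring atom in the double bond to C9.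

Right-hand side less left-hand side, taken between the reactant and the product, each at its lowest located minimum: that is either member's reaction energy; lower means more negative or less positive, and a lower member is named only where the two differ by more than 1.0 kcal/mol; the four reaction energies are computed at B3LYP-D3(BJ)/def2-SVP for the gas phase; the four numbers rest on the structures optimised at B3LYP-D3(BJ)/def2-SVP, on which the harmonic frequencies are computed at the same level; in the free energies the temperature is 298.15 K and each molecule is an ideal gas at 1 atm.

In electronic energy the reaction energy of the trimethylsilyl member is -42.3 kcal/mol and that of the trifluoromethoxy member -39.0 kcal/mol: the trimethylsilyl member is lower in reaction energy by 3.3 kcal/mol.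

The reaction energies in free energy are -40.1 kcal/mol (the trimethylsilyl member) and -34.0 kcal/mol (the trifluoromethoxy member): a difference of 6.1 kcal/mol, and the trimethylsilyl member lies lower.

On paper, the trifluoromethoxy member's reaction forwards and the trimethylsilyl member's backwards add up to an exchange, whose energy is the trifluoromethoxy member's reaction energy less the trimethylsilyl member's.

On going from electronic energy to free energy the reaction energy of the trimethylsilyl member shifts by +2.2 kcal/mol, the one of the trifluoromethoxy member by +5.0 kcal/mol; the difference reads +3.3 kcal/mol in electronic energy and +6.1 kcal/mol in free energy and so changes by 2.8 kcal/mol.

In this class, where 112 pairs of 98 reactions are counted, a pair's difference changes by a median of 0.6 kcal/mol, against 3.9 kcal/mol for a reaction energy alone, both as sizes; in eight pairs out of ten the change is 1.1 kcal/mol or less; ranking is possible in electronic energy for 81 pairs: in free energy the ranking comes out the same in 78, opposite in none, too close to call in 3; that count includes this pair.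

If a further pair from the class is to be judged, the difference in free energy can be put equal to the one in electronic energy, a rule that is off by 1.1 kcal/mol or less eight times out of ten; the lower member stays the lower in 78 of 81 pairs that can be ranked; single reaction energies are shifted at least twice as much, 3.9 kcal/mol against 0.6 kcal/mol in the median; whether the harmonic treatment is right in itself, these counts do not say.

This pair's own difference changes by 2.8 kcal/mol between the two settings, outside the rule's 1.1 kcal/mol; in electronic energy as in free energy, the lower reaction energy belongs to the trimethylsilyl member.

How often such an estimate holds was counted on some computed cases of the class; for further cases it may hold less often.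

With the geometries unchanged, a better level, ωB97M-V/def2-TZVP, gives electronic reaction energies of -52.1 kcal/mol for the trimethylsilyl member and -48.3 kcal/mol for the trifluoromethoxy member.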